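In `C[N+:2]([CH-:5][C:4](C1OCCO1)=[CH2:9])=[CH2:8]>>C[N:2]1[CH:5]=[C:4](C2OCCO2)[CH2:9][CH2:8]1`, the nitrogen N2 of the azomethine ylide bears a formal positive charge and carries a methyl group, a double bond to the methylene carbon C8, and a single bond to C5. C5 has one hydrogen and a formal negative charge, and its other neighbour is C4. C4 is the inner carbon of a vinyl group whose methylene end is C9, and it bears a cyclic acetal group as its substituent. That group is a saturated ring of five atoms, two oxygens and three carbons, attached through the carbon between the two oxygens. The atoms C8, N2, C5, C4 and C9 make up an open chain with a methylene carbon at each end. The two ends meet, and the new C8-C9 bond forms. In the same step N2-C8 drops to a single bond, C4-C9 drops to a single bond, and C5-C4 rises to a double bond. The product contains a new ring of five atoms, one nitrogen and four carbons. In it N2 is a neutral amine nitrogen, C8 and C9 are saturated methylene carbons, and C5 is a neutral alkene carbon. 49 reactions that we have computed ourselves make up a card (a summary in numbers, counted over reactions of one class) of this reaction's class: each is, as drawn, a 1,5-electrocyclisation of a C-vinyl azomethine ylide; all of them start from an N-methyl azomethine ylide with a CH2 end and a 1-substituted vinyl group on its other carbon, or an azomethine ylide with a CH2 end and a prop-1-en-2-yl group on its other carbon and a carbon group on nitrogen. The level is ωB97M-V/def2-TZVP//B3LYP-D3(BJ)/def2-SVP in the gas phase, the energies are electronic, and a barrier counts from the minimum at the reactant end of the path. Half of the card's barriers lie under 8.8 kcal/mol, half over it; the middle eight tenths reach from 7.5 kcal/mol to 10.5 kcal/mol. Tried on its own members, each left out in turn, the median of the others misses the calculated barrier by 1.0 kcal/mol on the mean; 88% of these estimates lie within two kcal/mol. The estimate for this reaction is 8.8 kcal/mol: the median of the members beside it. 9.7 kcal/mol is the barrier from this reaction's own calculation. That lies inside the span of the card's middle eight tenths. By 0.9 kcal/mol the estimate is too low: a miss about as large as the card's mean error, 1.0 kcal/mol. At the saddle point, the card has C8-C9 between 2.43 Å and 2.54 Å in eight of ten reactions and estimates 2.50 Å; calculated: 2.49 Å.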